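Before trusting any number, look at what is drawn: `CO[CH2:4][C@H:2](C#N)[O:5][C:3](SC)=[S:9]>>CO/[CH:4]=[CH:2]/C#N.CS[C:3](=[O:5])[SH:9]`. C2 carries the cyano group and O5, and its neighbour C4 carries the methoxy group and H4. O5 links C2 to C3, which bears the doubly bonded S9 and a methylthio group. What must change? H4-S9 forms; H4-C4 and C2-O5 break. C4-C2 rises to a double bond, O5-C3 rises to a double bond, and C3-S9 drops to a single bond. At the transition state the reacting atoms form a ring of six atoms.

The step drawn here, read from left to right, is a Chugaev elimination.

What should such a climb cost? One would expect the cyano group on C2 to make the carbon-oxygen bond somewhat harder to break. The forecaster reasoned that lone pairs on the methoxy oxygen would stabilise positive character developing on C4, a mistaken premise, since C4 gives up a proton and positive character is expected on C2, where the carbon-oxygen bond breaks. The forecaster judged that this supposed help and the conjugated alkene should pull the barrier down. The forecaster thought that a new carbon-oxygen double bond and a conjugated alkene should make the step exothermic in electronic energy.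

Which barrier, though, is being asked for? Here the level is ωB97M-V/def2-TZVP//B3LYP-D3(BJ)/def2-SVP in the gas phase, energies are told in electronic energy and a barrier is measured from the reactant at its lowest located minimum, save where something else is named. The saddle point lies at a 44.9 kcal/mol barrier at ωB97M-V/def2-TZVP//B3LYP-D3(BJ)/def2-SVP in the gas phase, in electronic energy, above the reactant at its lowest located minimum. The blind forecast of 31.0 kcal/mol for the barrier in electronic energy above the reactant at its lowest located minimum at ωB97M-V/def2-TZVP//B3LYP-D3(BJ)/def2-SVP in the gas phase proved 13.9 kcal/mol too low.

Is that bare figure enough? Zero-point energy is the first thing to ask about, and the calculation has a 40.9 kcal/mol barrier at ωB97M-V/def2-TZVP//B3LYP-D3(BJ)/def2-SVP in the gas phase, in electronic energy with zero-point energy, above the reactant at its lowest located minimum. Enthalpy then brings a 40.9 kcal/mol barrier at ωB97M-V/def2-TZVP//B3LYP-D3(BJ)/def2-SVP in the gas phase, in enthalpy, above the reactant at its lowest located minimum. The free energy of activation is the gap in Gibbs free energy between the transition state and the reactant, at a stated temperature and standard state. For this step there is a 41.0 kcal/mol barrier at ωB97M-V/def2-TZVP//B3LYP-D3(BJ)/def2-SVP in the gas phase, in free energy (harmonic, 1 atm), above the reactant at its lowest located minimum. Does the treatment of low modes matter? Here the step shows a 40.9 kcal/mol barrier at ωB97M-V/def2-TZVP//B3LYP-D3(BJ)/def2-SVP in the gas phase, in free energy (low modes after Grimme, 1 atm), above the reactant at its lowest located minimum. And the standard state? With that changed, the calculation yields a 41.0 kcal/mol barrier at ωB97M-V/def2-TZVP//B3LYP-D3(BJ)/def2-SVP in the gas phase, in free energy (harmonic, 1 M), above the reactant at its lowest located minimum. With both changes in place, the step has a 40.9 kcal/mol barrier at ωB97M-V/def2-TZVP//B3LYP-D3(BJ)/def2-SVP in the gas phase, in free energy (low modes after Grimme, 1 M), above the reactant at its lowest located minimum.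

From where is the climb counted? The minimum at the reactant end of the path is a starting point of its own, and from it the climb is a 41.8 kcal/mol barrier at ωB97M-V/def2-TZVP//B3LYP-D3(BJ)/def2-SVP in the gas phase, in electronic energy, above the minimum at the reactant end of the path.

Where does the step lead? The path closes with a reaction energy of -9.0 kcal/mol at ωB97M-V/def2-TZVP//B3LYP-D3(BJ)/def2-SVP in the gas phase, in electronic energy, between the minima at the two ends of the path. The geometry method finds a reaction energy of -11.7 kcal/mol at B3LYP-D3(BJ)/def2-SVP in the gas phase, in electronic energy, between the minima at the two ends of the path. The step also has a reaction energy of -1.9 kcal/mol at ωB97M-V/def2-TZVP//B3LYP-D3(BJ)/def2-SVP in the gas phase, in electronic energy, between the separate, relaxed molecules of the two sides. The blind forecast of -8.0 kcal/mol for the reaction energy in electronic energy between the separate, relaxed molecules of the two sides at ωB97M-V/def2-TZVP//B3LYP-D3(BJ)/def2-SVP in the gas phase proved 6.1 kcal/mol too low.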